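`[H]/[N:7]=[CH:4]\C[CH:2]=[CH2:1].[NH2:3]/[CH:10]=[CH:11]/[CH3:9]`

Let me list the bonds. C1-H9 forms. N7-H3 forms. C4-C2 forms. H9-C9 breaks. H3-N3 breaks. That is the whole job, and I write it out as `[H]/[N:7]=[CH:4]\C[CH:2]=[CH2:1].[NH2:3]/[CH:10]=[CH:11]/[CH3:9]>>[H]/[N:3]=[CH:10]/[CH:11]=[CH2:9].C1[CH:2]([CH3:1])[CH:4]1[NH2:7]`.

Now the two molecules. The one is `[H]/[N:7]=[CH:4]\C[CH:2]=[CH2:1]`. It has an imine end, N7 and C4, then a methylene group, then the vinyl end, C2 and C1. The other is `[NH2:3]/[CH:10]=[CH:11]/[CH3:9]`. It carries an amino group at N3, a double bond between C10 and C11, and a methyl group at C9.

What does each hydrogen do? H3 leaves N3 and goes to N7. H9 leaves C9 and goes to C1. The second molecule gives away two hydrogens and ends as `[H]/[N:3]=[CH:10]/[CH:11]=[CH2:9]`. In it C10-N3 rises to a double bond, C10-C11 drops to a single bond, and C11-C9 rises to a double bond.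

And the other molecule? C4 and C2 are both joined to the same methylene carbon, so the new bond C4-C2 closes a ring of three carbons. C4-N7 drops to a single bond. C2-C1 drops to a single bond. The product is `[CH3:1][CH:2]1C[CH:4]1[NH2:7]`, with an amino group on C4 and a methyl group on C2.

My questions, then. Where on the path does the transition state lie? How high is it? Does the ring bond change along with the hydrogen on nitrogen, or in some sequence? I walk the path and look.

Two conventions are needed. For the energies, the level is B3LYP-D3(BJ)/def2-SVP in the gas phase and the energies are given in electronic energy, unless something else is named; a barrier is counted from the complex of the two partners. For the bonds, the bond orders are of Wiberg's kind, in the IAO basis.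

I stop at a point on the reactant side of the path. I look at H3 between its two nitrogens, at H9 between its two carbons, and at the gap from C4 to C2. 24% into the stretch of the path in which the bonds change, the electronic energy at B3LYP-D3(BJ)/def2-SVP in the gas phase stands at 29.7 kcal/mol above the complex of the two partners; C1-H9 is 1.72 Å long (bond order 0.11), N7-H3 is 1.37 Å long (0.34), C4-C2 is 2.25 Å long (0.08), H9-C9 is 1.11 Å long (0.83), H3-N3 is 1.24 Å long (0.58).

Where is the top? In the calculation, the transition state comes at 42% of the stretch of the path in which the bonds change. As for its character, judged by how far the bond changes have come, the transition state is central.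

How high is that top? The path's own answer is a barrier in electronic energy above the complex of the two partners at B3LYP-D3(BJ)/def2-SVP in the gas phase that comes to 47.4 kcal/mol. Single points on the same geometries yield a barrier in electronic energy above the complex of the two partners at ωB97M-V/def2-TZVP//B3LYP-D3(BJ)/def2-SVP in the gas phase that comes to 63.0 kcal/mol.

Next I go past the top, toward the products. I look at the same five contacts, and above all at the distance across the closing ring. 75% into the stretch of the path in which the bonds change, the electronic energy at B3LYP-D3(BJ)/def2-SVP in the gas phase stands at 34.4 kcal/mol above the complex of the two partners; C1-H9 is 1.11 Å long (bond order 0.88), N7-H3 is 1.04 Å long (0.80), C4-C2 is 1.91 Å long (0.67), H9-C9 is 1.91 Å long (0.07), H3-N3 is 1.77 Å long (0.11).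

One question is still open, the sequence of the hydrogen on nitrogen and the ring bond. The computed bond orders settle it: along the path N7-H3 changes before C4-C2.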